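`Br[C:3]([CH:4]=[CH2:7])=[CH2:8].C[C:2]1=[CH:9]CCC1=O`

I start where the forecaster started. It pictured the four diene carbons closing onto the ring double bond of the enone in a single event. From the drawings I can check the bookkeeping myself. C7-C9 forms. C8-C2 forms. C9 carries one hydrogen. C2 carries a methyl group and sits next to the carbonyl carbon, and in the product it has four carbon neighbours. C3 carries the bromine and is joined to C8.

Now the forecaster's reasoning on the two new bonds. The forecaster reasoned that C9 should be the electron-poor end of the enone double bond. It thought that the unsubstituted terminus C7 could come close to C9. It expected the approach of C8 to C2 to be the harder one, since C2 bears the methyl group and should be less electron-poor. So the forecaster expected unequal lengths for the two forming bonds, with C8-C2 as the longer one. Both should still be long against their final lengths.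

On the climb, the forecaster reasoned that pushing the methyl group aside to make the quaternary carbon should add cost. It thought that attraction between the bromine and the enone ring might give some of that back. It therefore guessed a value somewhat above that of an unhindered case. On position, the forecaster expected a saddle point about midway along the path.

I fix the names. In what follows, partner A is `[CH2:7]=[CH:4][C:3](=[CH2:8])Br`, which bears C3, C4, C7 and C8, and partner B is `C[C:2]1=[CH:9]CCC1=O`, which bears C2 and C9.

Geometry comes next. I take the bond to C9. The optimised saddle point has a C7-C9 distance of 2.11 Å at the transition state. The forecast of 2.15 Å for C7-C9 is 0.04 Å longer than the calculated value and counts as a hit. Then the bond to the methyl-bearing carbon. Here the same structure has a C8-C2 distance of 2.41 Å. For this second distance, the forecast of 2.45 Å for C8-C2 is 0.04 Å longer than the calculated value and counts as a hit.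

Now I need an energy, and I settle the convention. Throughout, energies are given in electronic energy at PBE0-D3(BJ)/def2-TZVP//B3LYP-D3(BJ)/def2-SVP in the gas phase, unless something else is named, and a barrier is counted from the separated molecules. The functionals get a look in turn. Keeping the structures of the saddle point and of the minima on both sides as B3LYP-D3(BJ)/def2-SVP gave them, the barrier in electronic energy above the separated molecules in the gas phase is 14.1 kcal/mol at B3LYP-D3(BJ)/def2-SVP, 17.1 kcal/mol at M06-2X/6-31G(d), 12.5 kcal/mol at PBE0-D3(BJ)/def2-SVP, 21.2 kcal/mol at ωB97M-V/def2-TZVP and 16.0 kcal/mol at PBE0-D3(BJ)/def2-TZVP. As to the height of the climb, the blind forecast of 19.0 kcal/mol for the barrier in electronic energy above the separated molecules at PBE0-D3(BJ)/def2-TZVP//B3LYP-D3(BJ)/def2-SVP in the gas phase lies 3.0 kcal/mol over the calculated value.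

One question remains: where along the path does the saddle point stand? I need a measure for that. Here by bond order is meant the Wiberg bond order in the IAO basis, by charge the IAO charge, at B3LYP-D3(BJ)/def2-SVP. Bond by bond, C7-C9 stands at 44% of its change in bond order at the transition state, and C8-C2 stands at 27% of its change in bond order. On average the two forming bonds stand at 36% of their change in bond order. The blind forecast that the transition state would be central does not hold: the transition state is early.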